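`C=C/[CH:9]=[N+:1](/C)[O-:8].C[C:5](C=O)=[CH2:7]`

Two bonds have to be made here, C9-C7 and O8-C5, and no pair of atoms comes apart altogether: `C=C/[CH:9]=[N+:1](/C)[O-:8].C[C:5](C=O)=[CH2:7]>>C=C[C@H:9]1[N:1](C)[O:8][C@@:5](C)(C=O)[CH2:7]1`. The step drawn here, read from left to right, is a 1,3-dipolar cycloaddition of a nitrone to an alkene.

Let us read the two partners atom by atom. On the left you have `C=C/[CH:9]=[N+:1](/C)[O-:8]`. C9 carries a vinyl group and a double bond to N1. N1 carries a methyl group and O8, and the drawing gives N1 a formal plus and O8 a formal minus. On the right you have `C[C:5](C=O)=[CH2:7]`. C7 is a methylene end, and C5 carries a methyl group and the formyl group.

Now join C9 to C7 and O8 to C5, and a ring of five atoms closes, with N1 as its remaining member. In the drawing of the product, C9-N1 drops to a single bond, and so does C7-C5. N1-O8 is drawn as a single bond on both sides, and both formal charges are gone from the product. The transition state that we follow here is exo, with formyl as the reference group, and s-cis.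

Three things are open for you: where the transition state lies on the path, how high it stands, and how far the two new bonds have come there. You need two conventions for that. Throughout, energies are given in electronic energy at B3LYP-D3(BJ)/def2-SVP in the gas phase and a barrier is counted from the complex of the two partners, unless something else is named. Also, the bond orders are of Wiberg's kind, in the IAO basis and the charges are IAO charges.

Start with the atom pairs C9, C7 and O8, C5. 26% into the stretch of the path in which the bonds change, the electronic energy at B3LYP-D3(BJ)/def2-SVP in the gas phase stands at 13.1 kcal/mol above the complex of the two partners; C9-C7 is 2.36 Å long (bond order 0.18), O8-C5 is 2.38 Å long (0.12).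

Where does the transition state lie? The transition state comes at 48% of the stretch of the path in which the bonds change.

How high does the path go? The calculation puts it at a barrier of 18.4 kcal/mol above the complex of the two partners, in electronic energy at B3LYP-D3(BJ)/def2-SVP in the gas phase. Right beside it stands a barrier of 21.2 kcal/mol above the complex of the two partners, in electronic energy at ωB97M-V/def2-TZVP//B3LYP-D3(BJ)/def2-SVP in the gas phase.

And is this transition state early or late? Early or late is judged here by the bond orders: on average the two forming bonds have come 42% of their way at the transition state (early under 40%, late over 60%), which makes it central; the place on the way, in per cent of the stretch, is a second measure. As for the overall form of the path, along the path the bonds change in one stage.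

Now return to C9-C7 and O8-C5 for one more look. 99% into the stretch of the path in which the bonds change, the electronic energy at B3LYP-D3(BJ)/def2-SVP in the gas phase stands at 4.4 kcal/mol below the complex of the two partners; C9-C7 is 1.57 Å long (bond order 0.94), O8-C5 is 1.58 Å long (0.83). At 99% of that stretch the path is not yet at its end: the energy there lies 5.5 kcal/mol above the minimum at the product end of the path. For the whole step the calculation finds a -9.9 kcal/mol reaction energy between the minima at the two ends of the path, in electronic energy at B3LYP-D3(BJ)/def2-SVP in the gas phase. This step's reaction energy is better taken from ωB97M-V/def2-TZVP, which on the same geometries gives -19.7 kcal/mol.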